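`COC(=O)[C:4]1=[C:7]([N+](=O)[O-])[C@H:8]2O[C@@H:2]1[CH:5]=[CH:9]2`

Start with the substituents. The ester group sits on C4 and the nitro group on C7, and those two carbons share a double bond. C4 is joined to the bridgehead C2, and C7 to the bridgehead C8. An oxygen bridges C2 and C8. The third bridge is a plain double bond between C5 and C9, with one hydrogen on each carbon and nothing else.

The step as drawn is `COC(=O)[C:4]1=[C:7]([N+](=O)[O-])[C@H:8]2O[C@@H:2]1[CH:5]=[CH:9]2>>COC(=O)[c:4]1[c:7]([N+](=O)[O-])[cH:8]o[cH:2]1.[CH:9]#[CH:5]`.

As drawn, from left to right, this step is a retro-Diels-Alder loss of an alkyne from a 7-oxanorbornadiene to a furan.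

Reading across the arrow, C8-C9 and C2-C5 break, and the plain two-carbon bridge leaves as acetylene. C5-C9 rises to a triple bond. C8-C7 and C4-C2 gain double-bond character, and C7-C4 drops to a single bond. The oxygen stays put between C2 and C8, in a ring of five atoms, and the ester and nitro groups stay on their carbons.

The saddle point and the minima on both sides were optimised at B3LYP-D3(BJ)/def2-SVP. The two other levels here, ωB97X-D/def2-SVP and ωB97X-D/def2-TZVP, are single points on those geometries. What does it cost to reach this saddle point? And how far does that figure differ from one level to the next?

Throughout, energies are given in electronic energy at B3LYP-D3(BJ)/def2-SVP in the gas phase, unless something else is named, and a barrier is counted from the reactant at its lowest located minimum.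

Begin with a change of functional on the same basis set: going from B3LYP-D3(BJ)/def2-SVP to ωB97X-D/def2-SVP//B3LYP-D3(BJ)/def2-SVP, in electronic energy in the gas phase, raises the barrier, counted from the reactant at its lowest located minimum, by 6.4 kcal/mol. Next, a second basis set enters: going from B3LYP-D3(BJ)/def2-SVP to ωB97X-D/def2-TZVP//B3LYP-D3(BJ)/def2-SVP, in electronic energy in the gas phase, raises the barrier, counted from the reactant at its lowest located minimum, by 5.2 kcal/mol.

Now the barriers themselves. With the saddle point and the minima on both sides kept as optimised at B3LYP-D3(BJ)/def2-SVP, the barrier in electronic energy above the reactant at its lowest located minimum in the gas phase comes to 36.6 kcal/mol at B3LYP-D3(BJ)/def2-SVP, 43.0 kcal/mol at ωB97X-D/def2-SVP and 41.8 kcal/mol at ωB97X-D/def2-TZVP.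

What about the two ends of the step, the bicycle on one side and the furan plus acetylene on the other? The calculation assigns the step a reaction energy of 16.3 kcal/mol in electronic energy between the separate, relaxed molecules of the two sides at B3LYP-D3(BJ)/def2-SVP in the gas phase. Next to it stands a reaction energy of 20.0 kcal/mol in electronic energy between the separate, relaxed molecules of the two sides at ωB97X-D/def2-SVP//B3LYP-D3(BJ)/def2-SVP in the gas phase. The last entry is a reaction energy of 16.0 kcal/mol in electronic energy between the separate, relaxed molecules of the two sides at ωB97X-D/def2-TZVP//B3LYP-D3(BJ)/def2-SVP in the gas phase.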